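In `C[Si](C)(C)C[N+:3](=[CH2:7])[CH-:2]/[CH:9]=[CH:8]/C>>C[Si](C)(C)C[N:3]1[CH2:7][C@@H:8](C)[CH:9]=[CH:2]1`, the reactant carries a trimethylsilylmethyl group on N3 and a methyl group on C8, the terminal carbon of its alkene. The step drawn here, read from left to right, is a 1,5-electrocyclisation of a C-vinyl azomethine ylide. N3 bears the formal positive charge and is double-bonded to C7, a methylene end with two hydrogens. The formal negative charge stands on C2, a carbon with one hydrogen that links N3 to C9. The double bond between C9 and C8 is drawn trans. C7 and C8 are the two ends of the five-atom chain C7, N3, C2, C9, C8. The bond C7-C8 forms between these ends and joins the methylene carbon to the carbon that bears the methyl group. N3-C7 drops to a single bond, C9-C8 drops to a single bond, and C2-C9 rises to a double bond. The product is a five-membered ring with no formal charge. In it, C8 is a stereocentre with hydrogen, the methyl group, C7 and C9 as its four substituents, and it is drawn as one configuration. Each barrier stands above the reactant at its lowest located minimum; the level is B3LYP-D3(BJ)/def2-SVP throughout, and the kind of energy is electronic; every structure stays as optimised in the gas phase; a solvent model changes the energy alone. This step's barrier stands at 12.9 kcal/mol in a conductor-like polarizable continuum model of acetonitrile and at 12.6 kcal/mol in the SMD (solvation model based on density) continuum model of acetonitrile: the change of model shifts the barrier by -0.3 kcal/mol. In the class as counted, 169 steps, the barrier shifts by a median of -0.5 kcal/mol, in eight of ten steps by -0.6 kcal/mol to -0.3 kcal/mol; this step is one of the counted; it lies at the upper edge of that span. When a further step of the class is taken up, the class's rule gives that step's barrier in the SMD model of acetonitrile as the one in the conductor-like model of acetonitrile less 0.5 kcal/mol; the margin that goes with the estimate is 0.2 kcal/mol, the span's greatest distance from the median; the margin speaks of the shift alone and leaves open whether either model is right. For the step at hand, 12.9 kcal/mol less 0.5 kcal/mol gives 12.4 kcal/mol; computed in the SMD model of acetonitrile, the barrier is 12.6 kcal/mol, so that 0.2 kcal/mol lies between the two, inside the margin; the barrier in the conductor-like model of acetonitrile, left as it is, lies 0.3 kcal/mol from the value computed in the SMD model of acetonitrile.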